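Two bonds have to be made in `C[C:3](/[CH:6]=[CH:9]/CCCC[CH:7]=[CH2:2])=[CH2:8]>>C[C:3]1=[CH:6][C@@H:9]2CCCC[C@H:7]2[CH2:2][CH2:8]1`: C9-C7 and C8-C2. Nothing has to break outright, but double bonds give way: C3-C8 drops to a single bond, C9-C6 drops to a single bond and C7-C2 drops to a single bond, while C6-C3 rises to a double bond. The step drawn here, read from left to right, is an intramolecular Diels-Alder reaction.

Read the chain from the C8 end. C8 is a methylene end, double-bonded to C3, and C3 carries the methyl group. C3 is joined to C6, and C6 is double-bonded to C9. C8, C3, C6 and C9 form the diene. From C9 a tether of four methylene groups runs to C7, and C7 is double-bonded to the methylene end C2, so both reacting parts sit in one molecule. The product is drawn with two six-membered rings that share a bond. One ring holds the tether, and the other holds the remaining double bond and the methyl group. In the product, C9 and C7 are the two ring-fusion carbons, and C2 and C8 have become ring methylene groups. C6 keeps its hydrogen and ends up in the new double bond to C3.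

The drawing leaves open how high the path climbs and where along it the new bonds take shape. For the numbers that follow, here the level is B3LYP-D3(BJ)/def2-SVP in the gas phase, energies are told in electronic energy and a barrier is measured from the minimum at the reactant end of the path, save where something else is named. Bond orders are Wiberg bond orders in the IAO basis and charges are IAO charges.

The atoms to watch are C9 and C7, and C8 and C2. 24% of the way along the stretch of the path in which the bonds change, the electronic energy at B3LYP-D3(BJ)/def2-SVP in the gas phase lies 13.6 kcal/mol above the minimum at the reactant end of the path; C9-C7 measures 2.51 Å (bond order 0.12), C8-C2 measures 2.47 Å (0.15).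

Where does the transition state lie? 44% of the stretch of the path in which the bonds change lies before the transition state. How high does it stand? The calculation gives a barrier of 17.6 kcal/mol above the minimum at the reactant end of the path, in electronic energy at B3LYP-D3(BJ)/def2-SVP in the gas phase. Beside it stands a barrier of 24.1 kcal/mol above the minimum at the reactant end of the path, in electronic energy at ωB97M-V/def2-TZVP//B3LYP-D3(BJ)/def2-SVP in the gas phase. How much of the bond change is done there? The two forming bonds have made 34% of their change in bond order at the transition state, on average: by that measure (under 40% early, over 60% late) it is early; where it lies on the way, in per cent of the stretch, is another measure. Along the path the bonds change in one stage. At the saddle point, the two atoms on C9 and C7 that lie in neither ring are on opposite sides of C9-C7, so the ring fusion is trans.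

The same two pairs, C9 and C7, C8 and C2, come back into view beyond the transition state. 77% of the way along the stretch of the path in which the bonds change, the electronic energy at B3LYP-D3(BJ)/def2-SVP in the gas phase lies 3.9 kcal/mol below the minimum at the reactant end of the path; C9-C7 measures 1.98 Å (bond order 0.77), C8-C2 measures 1.84 Å (0.86).

From the point at 77% of that stretch the energy has 42.8 kcal/mol yet to fall to the minimum at the product end of the path. The step has a reaction energy of -46.7 kcal/mol between the minima at the two ends of the path, in electronic energy at B3LYP-D3(BJ)/def2-SVP in the gas phase.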